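In `c1ccc([C:3]#[N+:5][N-:2][C:10]2=[C:4]([CH3:9])CCC2)cc1>>c1ccc(/[CH:3]=[N:5]/[N:2]=[C:10]2/CCC[C:4]2=[CH2:9])cc1`, the nitrile carbon C3 carries a phenyl ring and stands at one end of a three-atom chain, bound to N5, which bears the formal positive charge. N2, with the formal negative charge, is the other end of that chain and sits on C10, a carbon of a five-membered ring. C10 is doubly bonded to the neighbouring ring carbon C4, and C4 bears the methyl group whose carbon is C9. The phenyl ring and the three methylene groups of the ring appear unchanged on both sides of the drawing.

The hydrogen H9 starts on C9 and ends on C3: H9-C9 breaks and H9-C3 forms. In the same step, as drawn, C9-C4 rises to a double bond, C10-N2 rises to a double bond and C4-C10 drops to a single bond, while N5-C3, triple on the left, is double on the right. The product carries no formal charges.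

The step drawn here, read from left to right, is a [1,6] shift of hydrogen from a methyl group, cis to the dipole on the far carbon of the vinyl group, to the nitrile carbon of an N-vinyl nitrile imine, giving an azine. This shift is one of two rival steps of this nitrile imine, and this calculation does not show it to beat the other, ring closure to a 4H-pyrazole.

The subject of this discussion is one saddle point, whose barrier can be quoted as several numbers, all correct. How high is it? From which starting point is it counted? How far does the number move when the structures stay and the method for the energy changes?

What follows is electronic energy at ωB97M-V/def2-TZVP on geometries from B3LYP-D3(BJ)/def2-SVP in the gas phase, with each barrier counted from the reactant at its lowest located minimum, wherever nothing else is named. For this shift the calculation gives a barrier of 26.0 kcal/mol above the reactant at its lowest located minimum, in electronic energy at ωB97M-V/def2-TZVP//B3LYP-D3(BJ)/def2-SVP in the gas phase.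

The reactant also has a minimum at the end of the path that leads to this saddle point, and that minimum is a starting point of its own. Counted from there, the same saddle point carries a barrier of 23.9 kcal/mol above the minimum at the reactant end of the path, in electronic energy at ωB97M-V/def2-TZVP//B3LYP-D3(BJ)/def2-SVP in the gas phase.

Now the method changes and the structures stay. Level after level on the same structures (the saddle point and the minima on both sides, from B3LYP-D3(BJ)/def2-SVP), the barrier in electronic energy above the reactant at its lowest located minimum in the gas phase reads 25.4 kcal/mol at B3LYP-D3(BJ)/def2-SVP, 24.2 kcal/mol at B3LYP-D3(BJ)/6-31G(d), 25.8 kcal/mol at B3LYP-D3(BJ)/def2-TZVP, 24.9 kcal/mol at ωB97X-D/6-311+G(d,p) and 26.0 kcal/mol at ωB97M-V/def2-TZVP.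

Three of these levels can be set against the level of the geometry itself. With the functional kept and the basis changed, from B3LYP-D3(BJ)/def2-SVP to B3LYP-D3(BJ)/6-31G(d)//B3LYP-D3(BJ)/def2-SVP the barrier, counted from the reactant at its lowest located minimum, falls by 1.2 kcal/mol; both barriers are in electronic energy in the gas phase. A second basis for that functional gives the next comparison: from B3LYP-D3(BJ)/def2-SVP to B3LYP-D3(BJ)/def2-TZVP//B3LYP-D3(BJ)/def2-SVP the barrier, counted from the reactant at its lowest located minimum, moves by 0.4 kcal/mol: the two values count as about the same; both barriers are in electronic energy in the gas phase. A change of functional and basis at once is the third case: from B3LYP-D3(BJ)/def2-SVP to ωB97X-D/6-311+G(d,p)//B3LYP-D3(BJ)/def2-SVP the barrier, counted from the reactant at its lowest located minimum, moves by 0.5 kcal/mol: the two values count as about the same; both barriers are in electronic energy in the gas phase.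

Where does the step lead? The shift shows a -23.6 kcal/mol reaction energy between the minima at the two ends of the path, in electronic energy at B3LYP-D3(BJ)/def2-SVP in the gas phase. The step has a -30.4 kcal/mol reaction energy between the minima at the two ends of the path, in electronic energy at ωB97M-V/def2-TZVP//B3LYP-D3(BJ)/def2-SVP in the gas phase.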